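A: The forecaster could see the structures, the bonds that change, the level and the medium, and it saw no number of the calculation. The step as drawn is `CC[C:6](=O)[O:8]/[CH:4]=[N:7]/COC>>CC[C:6](=O)[N:7](COC)[CH:4]=[O:8]`.

B: What is joined to what on the left?

A: C6 is the carbonyl carbon of a propanoyl group, and it is bonded to O8. O8 is bonded to C4, which is doubly bonded to N7, and N7 carries a methoxymethyl group. On the right N7 is bonded to C6 and C4, and C4 is a formyl carbon doubly bonded to O8.

B: Which bonds change?

A: N7-C6 forms and O8-C6 breaks. C4-O8 rises to a double bond and C4-N7 drops to a single bond.

B: And the name of the step?

A: As drawn, from left to right, this step is a Mumm rearrangement.

B: What did the forecaster draw from the structures?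

A: It reasoned that the lone pair of N7 would add to C6 while O8-C6 stretched. The forecaster pictured N7, C4, O8 and C6 in one ring at the transition state.

B: What would that cost?

A: The forecaster mistakenly thought the methoxymethyl group would make N7 more nucleophilic, when in fact that group's oxygen withdraws electron density inductively. It judged C6 to be a reasonably good electrophile. The departure of O8 should be helped by the carbonyl developing on C4. The forecaster argued that the ring and a partial loss of conjugation in the ester and imine would still carry a penalty with no catalyst present. It concluded that this penalty would set the height of the barrier.

B: And the shape of the transition state?

A: The forecaster reasoned that the ring would force both partial bonds to be roughly equally developed, so it expected a nearly synchronous, central transition state. It expected N7-C6 and O8-C6 both to be fairly stretched there.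

B: How high is the climb in the calculation?

A: One convention first: unless something else is named, barriers are counted from the minimum at the reactant end of the path and given in electronic energy, in the gas phase, at ωB97M-V/def2-TZVP//B3LYP-D3(BJ)/def2-SVP. The climb from `CCC(=O)O/C=N/COC` comes out as an 18.7 kcal/mol barrier at ωB97M-V/def2-TZVP//B3LYP-D3(BJ)/def2-SVP in the gas phase, in electronic energy, above the minimum at the reactant end of the path. The blind forecast of 30.0 kcal/mol for the barrier in electronic energy above the minimum at the reactant end of the path at ωB97M-V/def2-TZVP//B3LYP-D3(BJ)/def2-SVP in the gas phase lies 11.3 kcal/mol over the calculated value.

B: And the far end of the path?

A: The step to `CCC(=O)N(C=O)COC` carries a reaction energy of -20.3 kcal/mol at ωB97M-V/def2-TZVP//B3LYP-D3(BJ)/def2-SVP in the gas phase, in electronic energy, between the minima at the two ends of the path.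

B: Now the geometry at the saddle point. Start with the nitrogen side.

A: The path ends with an N7-C6 distance of 1.42 Å at the product end of the path, and the optimised structure at the saddle point has an N7-C6 distance of 1.96 Å at the transition state. The forecast of 1.75 Å for N7-C6 is 0.21 Å shorter than the calculated value.

B: The oxygen side?

A: The calculation starts it from an O8-C6 distance of 1.40 Å at the reactant end of the path and reaches an O8-C6 distance of 1.78 Å at the transition state. The forecast of 1.85 Å for O8-C6 is 0.07 Å longer than the calculated value and counts as a hit.

B: What do the electrons say?

A: One more convention: by bond order is meant the Wiberg bond order in the IAO basis, by charge the IAO charge, at B3LYP-D3(BJ)/def2-SVP.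

B: How far have the two bonds come?

A: N7-C6 has made 36% of its change in bond order at the transition state, and O8-C6 has made 52% of its change in bond order. At that point the calculation has a bond order of 0.39 for N7-C6 and a bond order of 0.46 for O8-C6. Around C4 the computed values are a bond order of 1.35 for C4-O8 and a bond order of 1.57 for C4-N7.

B: And the two bonds as a pair?

A: The two forming and breaking bonds have made 44% of their change in bond order on average, with a synchronicity of 0.82 at the transition state. The blind forecast that the transition state would be central holds: this is a central transition state.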